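I start with what is drawn. The reactant is `C/[CH:9]=[CH:6]\[CH2:3][O:4]/[CH:1]=[CH:7]/C#N`. C9 carries a methyl group. C7 carries the cyano group. C3 is a methylene bonded to the ether oxygen O4. C1 sits between O4 and C7.

Now the bonds. C7-C9 forms. O4-C3 breaks. C3-C6 rises to a double bond and C6-C9 drops to a single bond. C1-O4 rises to a double bond and C7-C1 drops to a single bond. The product is `C[C@@H:9]([CH:6]=[CH2:3])[C@@H:7](C#N)[CH:1]=[O:4]`, an aldehyde. At the transition state the reacting atoms form a ring of six atoms, a boat.

How high is the climb? The forecaster reasoned that a boat should cost extra over a chair. It thought the cis methyl on C9 would be tolerated better in the boat, so the penalty should shrink. The forecaster argued that the cyano group conjugates with the enol ether double bond of the reactant, and that breaking this up would raise the barrier. It thought the same group could steady the charge shift at C7 and would partly compensate.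

And the reaction energy? The forecaster expected a release of energy from the new carbonyl double bond. It reasoned that the lost cyano conjugation and the move to a terminal alkene would trim the gain.

I need a convention: energies are given in electronic energy at ωB97M-V/def2-TZVP//B3LYP-D3(BJ)/def2-SVP in the gas phase, unless something else is named, and a barrier is counted from the reactant at its lowest located minimum. The saddle point comes out with a 36.9 kcal/mol barrier in electronic energy above the reactant at its lowest located minimum at ωB97M-V/def2-TZVP//B3LYP-D3(BJ)/def2-SVP in the gas phase. On the height of the climb, the blind forecast of 32.0 kcal/mol for the barrier in electronic energy above the reactant at its lowest located minimum at ωB97M-V/def2-TZVP//B3LYP-D3(BJ)/def2-SVP in the gas phase lies 4.9 kcal/mol under the calculated value. The blind forecast of -15.0 kcal/mol for the reaction energy in electronic energy between the separate, relaxed molecules of the two sides at ωB97M-V/def2-TZVP//B3LYP-D3(BJ)/def2-SVP in the gas phase lies 3.5 kcal/mol under the calculated value.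

Next I change the kind of energy, one step at a time. With the vibrations in their ground states, going from electronic energy to electronic energy with zero-point energy at B3LYP-D3(BJ)/def2-SVP in the gas phase lowers the barrier, counted from the reactant at its lowest located minimum, by 2.0 kcal/mol. Then the thermal part: going from electronic energy to enthalpy at B3LYP-D3(BJ)/def2-SVP in the gas phase lowers the barrier, counted from the reactant at its lowest located minimum, by 2.2 kcal/mol. Next the calculation finds a 35.7 kcal/mol barrier in free energy (harmonic, 1 atm) above the reactant at its lowest located minimum at ωB97M-V/def2-TZVP//B3LYP-D3(BJ)/def2-SVP in the gas phase.

Soft vibrations need care. After Grimme, each vibration's entropy lies between that of a harmonic oscillator and that of a free rotor, closer to the rotor the softer the vibration, while zero-point energy and enthalpy stay harmonic. With this treatment and the other standard state I arrive at a 35.4 kcal/mol barrier in free energy (low modes after Grimme, 1 M) above the reactant at its lowest located minimum at ωB97M-V/def2-TZVP//B3LYP-D3(BJ)/def2-SVP in the gas phase.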